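`C[C:7]1(O)[C:8](=[CH2:1])C=N[CH:2]1[NH2:9]`

The ring of this molecule carries an amino group, N9, on C2, a methyl and a hydroxyl group on the neighbouring C7, and a methylene end, C1, doubly bonded to C8: `C[C:7]1(O)[C:8](=[CH2:1])C=N[CH:2]1[NH2:9]>>[H]\[N:9]=[CH:2]/N=C\[C:8]([CH3:1])=[C:7](/C)O`.

Sorted by what happens to the bonds, this step stands with steps that start from one molecule, from two public data sets, recomputed at one level, in which likewise a carbon-hydrogen bond forms, a carbon-carbon bond breaks, a hydrogen-nitrogen bond breaks, a carbon-carbon single bond becomes a double bond, a carbon-nitrogen single bond becomes a double bond and a carbon-carbon double bond becomes a single bond. For the class it counts which bonds change and which of them share an atom, nothing else in the molecule; no member has more than 10 non-hydrogen atoms.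

What is the reactant? It is a five-membered ring of C7, C8, an imine carbon, the imine nitrogen and C2. The imine carbon stands next to C8, its nitrogen is bonded to C2, and C2 also bears one hydrogen.

Which bonds change? C7-C2, the ring bond between the carbon with the hydroxyl group and the carbon with the amino group, breaks, and the five-membered ring opens. N9-H9 breaks, H9 being one of the two hydrogens of the amino group. C1-H9 forms at the methylene end. C2-N9 rises to a double bond, C7-C8 rises to a double bond, and C1-C8 drops to a single bond. At the saddle point the reacting atoms C1, C8, C7, C2, N9 and H9 form a ring of six atoms.

What is new in the product? It is an open chain, with C1 as a methyl group, an enol across C8 and C7, and at its end an imine in which C2 and N9 each bear one hydrogen.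

Both barriers count from the minimum at the reactant end of the path, at B3LYP-D3(BJ)/def2-SVP in the gas phase, with geometries and harmonic frequencies of that level; in this class one molecule passes through the saddle point. The zero-point energy is the vibrational energy left at absolute zero; the saddle point's share less the starting point's is added to the electronic barrier. With zero-point energy the barrier of this step reads 57.1 kcal/mol, in electronic energy 61.4 kcal/mol: they differ by the correction, -4.3 kcal/mol. The class is counted over 44 steps: their median correction is -4.6 kcal/mol, and four in five of them fall between -5.4 kcal/mol and -3.5 kcal/mol; the step told here lies inside that range. To estimate a further step of this class, take 4.6 kcal/mol off its electronic barrier and expect to be within 1.1 kcal/mol, as for at least four in five counted steps. For this step the median correction gives 56.8 kcal/mol, the computed barrier 57.1 kcal/mol: a gap of 0.3 kcal/mol, inside the margin. This step's electronic barrier is better taken from ωB97M-V/def2-TZVP, which on the same geometries gives 69.7 kcal/mol.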